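Notes to self on `CO[c:9]1[cH:8][cH:1]o[cH:3]1.[CH2:7]=[O:6]>>CO[C:9]1=[CH:8][C@@H:1]2O[C@H:3]1[O:6][CH2:7]2`. Start with the drawing. The ring partner `CO[c:9]1[cH:8][cH:1]o[cH:3]1` is a five-membered ring with one ring oxygen. C1 and C3 both sit next to that oxygen. C9 carries the methoxy group and is bonded to C3 and to C8, and C8 is bonded to C1. The other partner is `[CH2:7]=[O:6]`, just C7 and O6 joined by a double bond. Two new bonds are needed: C1-C7 forms and C3-O6 forms. In the product `CO[C:9]1=[CH:8][C@H:1]2[CH2:7][O:6][C@@H:3]1O2` the atom C3 carries two oxygens, and the methoxy group stands on the double bond between C8 and C9.

Now the blind forecast, made from the structures alone. The forecaster reasoned that the ring would give up its cyclic delocalisation, and that this should make it a sluggish partner. It thought that the methoxy group should push electron density into the ring and help the attack on the carbonyl carbon. The forecaster argued that the ring carbon helped best by the methoxy group would be C3, whereas C1 would be the one reaching for C7. It expected this path to get only part of the benefit of the substituent. For the reaction energy, the forecaster reasoned that a carbon with two oxygens and the retained enol ether should stabilise the product. It thought that the lost delocalisation, the lost carbonyl double bond and the small bridged skeleton would eat into that gain.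

Convention before any number: energies are given in electronic energy at ωB97M-V/def2-TZVP//B3LYP-D3(BJ)/def2-SVP in the gas phase, unless something else is named, and a barrier is counted from the separated molecules. For this saddle point the calculation gives a barrier in electronic energy above the separated molecules at ωB97M-V/def2-TZVP//B3LYP-D3(BJ)/def2-SVP in the gas phase that comes to 21.4 kcal/mol. On that barrier, the blind forecast of 23.0 kcal/mol for the barrier in electronic energy above the separated molecules at ωB97M-V/def2-TZVP//B3LYP-D3(BJ)/def2-SVP in the gas phase lies 1.6 kcal/mol over the calculated value and counts as a hit. The product side comes with a -8.1 kcal/mol reaction energy in electronic energy between the separate, relaxed molecules of the two sides at ωB97M-V/def2-TZVP//B3LYP-D3(BJ)/def2-SVP in the gas phase. The blind forecast of -7.0 kcal/mol for the reaction energy in electronic energy between the separate, relaxed molecules of the two sides at ωB97M-V/def2-TZVP//B3LYP-D3(BJ)/def2-SVP in the gas phase lies 1.1 kcal/mol over the calculated value and counts as a hit.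

Next, the starting point of the count. The two partners form a complex, and from there one finds a barrier in electronic energy above the complex of the two partners at ωB97M-V/def2-TZVP//B3LYP-D3(BJ)/def2-SVP in the gas phase that comes to 24.6 kcal/mol. At the level of the geometries, counted from the complex of the two partners the barrier in electronic energy at B3LYP-D3(BJ)/def2-SVP in the gas phase is 4.6 kcal/mol higher than counted from the separated molecules. One caution: in a basis of this size each partner borrows the other's basis functions once the two are close, which lowers the complex and the transition state by a few kcal/mol against the separated molecules (basis-set superposition).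

Then the level of theory, same geometries throughout: on the geometries optimised at B3LYP-D3(BJ)/def2-SVP, the saddle point's and those of the minima on both sides, the barrier in electronic energy above the separated molecules in the gas phase comes to 19.4 kcal/mol at B3LYP-D3(BJ)/def2-SVP, 17.7 kcal/mol at B3LYP-D3(BJ)/6-31G(d), 22.0 kcal/mol at M06-2X/def2-TZVP, 16.8 kcal/mol at PBE0-D3(BJ)/def2-TZVP and 21.4 kcal/mol at ωB97M-V/def2-TZVP. As shifts against the geometry's own level: in electronic energy in the gas phase, the change from B3LYP-D3(BJ)/def2-SVP to M06-2X/def2-TZVP//B3LYP-D3(BJ)/def2-SVP raises the barrier, counted from the separated molecules, by 2.7 kcal/mol. Going the other way, in electronic energy in the gas phase, the change from B3LYP-D3(BJ)/def2-SVP to PBE0-D3(BJ)/def2-TZVP//B3LYP-D3(BJ)/def2-SVP lowers the barrier, counted from the separated molecules, by 2.6 kcal/mol. With the other double-zeta basis, in electronic energy in the gas phase, the change from B3LYP-D3(BJ)/def2-SVP to B3LYP-D3(BJ)/6-31G(d)//B3LYP-D3(BJ)/def2-SVP lowers the barrier, counted from the separated molecules, by 1.7 kcal/mol.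

Last, the medium. For acetonitrile, going from the gas phase to a conductor-like polarizable continuum model of acetonitrile at B3LYP-D3(BJ)/def2-SVP, in electronic energy, moves the barrier, counted from the separated molecules, by 0.3 kcal/mol, which counts as about the same, while going from the gas phase to the SMD (solvation model based on density) continuum model of acetonitrile at B3LYP-D3(BJ)/def2-SVP, in electronic energy, lowers the barrier, counted from the separated molecules, by 1.7 kcal/mol. For toluene, going from the gas phase to a conductor-like polarizable continuum model of toluene at B3LYP-D3(BJ)/def2-SVP, in electronic energy, moves the barrier, counted from the separated molecules, by 0.2 kcal/mol, which counts as about the same, and going from the gas phase to the SMD (solvation model based on density) continuum model of toluene at B3LYP-D3(BJ)/def2-SVP, in electronic energy, lowers the barrier, counted from the separated molecules, by 1.4 kcal/mol.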